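The bonds to be made and broken in `CC(=O)[C@H:3]1[C:2](=O)[O:7][C:1]1=C(C)C>>CC(=O)[CH:3]=[C:2]=O.CC(C)=[C:1]=[O:7]` are these: C3-C1 and C2-O7 break, while C3-C2 and O7-C1 each rise to a double bond. As drawn, from left to right, this step is a [2+2] cycloreversion of a 4-alkylidene beta-lactone to two ketenes. The reactant `CC(=O)[C@H:3]1[C:2](=O)[O:7][C:1]1=C(C)C` is a four-membered lactone with three carbons and one oxygen in its ring. C3 carries one hydrogen and an acetyl group, and it is the stereocentre of the drawing. C2 is the lactone carbonyl carbon, and its carbonyl oxygen stands outside the ring. O7 is the ring oxygen, bonded to C2 and to C1. C1 carries an exocyclic double bond to a carbon bearing two methyl groups. In the ketene `CC(=O)[CH:3]=[C:2]=O`, C3 is the carbon with the acetyl group and one hydrogen, and C2 is the central ketene carbon, doubly bonded to C3 and to its oxygen. In the ketene `CC(C)=[C:1]=[O:7]`, C1 is the central ketene carbon, doubly bonded to O7 and to the carbon with the two methyl groups. All barriers rest on electronic energies from B3LYP-D3(BJ)/def2-SVP; every structure stays as optimised in the gas phase; a solvent model changes the energy alone; barriers are heights above the reactant at its lowest located minimum. This step has a barrier of 49.0 kcal/mol in the gas phase and one of 44.8 kcal/mol in a conductor-like polarizable continuum model of acetonitrile: the change of medium shifts the barrier by -4.2 kcal/mol. Across the 55 steps counted in this class, the median of the shifts is -4.7 kcal/mol, and -7.1 kcal/mol to -2.9 kcal/mol is the span of eight in ten; this step is one of the counted; it lies within that span. Should a further step of the class come up, the class's rule gives that step's barrier in the conductor-like model of acetonitrile as the one in the gas phase less 4.7 kcal/mol, the margin being 2.4 kcal/mol, the span's greatest distance from the median; the margin takes up the spread of the shift: how near a continuum model comes to a real solvent is another matter; with 2.4 kcal/mol of margin on 4.7 kcal/mol, eight cases of ten share the sign of the shift, while its size runs from -7.1 kcal/mol to -2.9 kcal/mol. For the step at hand, 49.0 kcal/mol less 4.7 kcal/mol gives 44.3 kcal/mol, beside 44.8 kcal/mol computed in the conductor-like model of acetonitrile, so that 0.5 kcal/mol lies between the two, inside the margin; without the 4.7 kcal/mol of the rule the gap is 4.2 kcal/mol.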